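Given the step `C1c2nc(cn2[CH2:6]C(=O)N1)-c1ccccc1.c1c2c(C(=O)[N:4]([O:9])C2=O)ccc1>>c1c(-c2nc3n(c2)[CH:6]C(NC3)=O)cccc1.[OH:9][N:4]1C(c2c(cccc2)C1=O)=O`, how high is its barrier, and how long are the changing bonds at the transition state?

The forecaster judged the phthalimide oxyl an electrophilic radical. It reasoned that a radical formed at C6 should be stabilised on both sides, with the lactam carbonyl accepting spin density and the ring nitrogen donating its lone pair. The forecaster expected that donation to be only partial because the lone pair should also be committed to the imidazole ring. It thought H6-O9 only moderately strong and C6-H6 considerably weakened, so it expected a step close to thermoneutral and perhaps slightly exergonic. The forecaster thought the polar match imperfect, because an electrophilic oxyl should prefer a hydridic hydrogen and the carbonyl should make H6 less so. The ring nitrogen should partly compensate for this. The forecaster reasoned that the entropy cost of association should be paid once the partners are paired, so the free energy barrier should resemble the enthalpic barrier, reduced somewhat by the loss of stretching zero-point energy. From this it guessed a value for the barrier. For a transfer close to thermoneutral, the forecaster expected a transition state close to central. It expected H6-O9 to be shorter than C6-H6 because that bond should be intrinsically shorter and slight exergonicity should make the transition state mildly early, though it was mistaken to count earliness as a reason, since an earlier transition state has a longer H6-O9 and a shorter C6-H6. It guessed a length for each bond.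

Turn now to the calculation.

The drawing shows a hydrogen atom transfer to the phthalimide N-oxyl radical.

OrbMol v2 (a neural network potential) gave geometries and energies. The potential imitates ωB97M-V with def2-TZVPD. A small network taught on like steps at the potential's target DFT level adjusted the electronic energies and left the geometries unchanged.

Throughout this answer, barriers are counted from the two partners' complex, in gas-phase free energy (Grimme's treatment of low modes, 298 K, 1 atm).

For the height of the step, the computation yields an activation barrier of 21.1 kcal/mol; the blind guess of 13.0 kcal/mol for the barrier came out 8.1 kcal/mol too low. Next comes an energy change of 4.4 kcal/mol from the first minimum to the last, with the products together as one complex. At this level and between these complexes, the step lies uphill of the forecaster's guess of close to thermoneutral and perhaps slightly exergonic. A single conformer and arrangement of the partners was followed, and a lower one is not ruled out.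

The geometry answers the second part of the question. Beside the two bonds to H6 stands N4-O9, with an N4-O9 separation of 1.25 Å at the reactant end of the path, N4-O9 at 1.32 Å in the transition state and N4-O9 at 1.36 Å at the product end of the path.

C6-H6 breaks and H6-O9 forms in this step. The computed structures have C6-H6 of length 1.09 Å at the path's reactant end and C6-H6 at 1.35 Å at the saddle. The forecast of 1.30 Å for C6-H6 came out 0.05 Å too short. For the new bond, the optimised structures give H6-O9 of length 0.98 Å in the path's last minimum and H6-O9 at 1.19 Å at the saddle. The forecast of 1.23 Å for H6-O9 turned out 0.04 Å too long. Not drawn is a hydrogen bond at the end, from the former H6 to a carbonyl oxygen (two bonds from C6). The correction enters the electronic energy only, and the thermal terms are the potential's own.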